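Bonds to make and break, labels as in `C1C[N+:1]([O-:2])=[CH:8]C1.CN(C)[C:5]#[N:6]>>CN(C)[C:5]1=[N:6][C@@H:8]2CCC[N:1]2[O:2]1`. The step drawn here, read from left to right, is a 1,3-dipolar cycloaddition of a nitrone to a nitrile. Two bonds form: C8-N6 and O2-C5. No drawn bond breaks outright. C8-N1 drops to a single bond, and N6-C5, a triple bond on the left, stands as a double bond on the right. Left side, the nitrone: a five-membered ring of N1, C8 and three methylene carbons, with O2 attached to N1. N1 carries the formal plus charge, O2 the formal minus, and C8 has one hydrogen. Left side, the nitrile: C5 is the cyano carbon, N6 is its terminal nitrogen with no substituent, and a dimethylamino group sits on C5. Right side: one neutral bicyclic molecule with no formal charges. The new five-membered ring reads O2, C5, N6, C8, N1, and it shares C8-N1 with the old ring. C8 is a stereocentre here, drawn with one configuration, with its hydrogen, N1, N6 and a ring methylene around it. C5 has O2, N6 and the dimethylamino nitrogen as neighbours.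

All energies are electronic energies in the gas phase; both levels are run on one set of geometries, from B3LYP-D3(BJ)/def2-SVP; a reaction energy is the difference between the separate, relaxed molecules of the two sides. The reaction energy of this step is -29.7 kcal/mol at B3LYP/def2-SVP, -35.4 kcal/mol at B3LYP-D3(BJ)/def2-SVP: the reaction energy shifts by -5.7 kcal/mol. Within the class, over 67 counted steps, the shift has a median of -5.8 kcal/mol, eight of ten from -6.9 kcal/mol to -4.8 kcal/mol; among those counted, this step lies inside that span. As to a further step of the class, the reaction energy at B3LYP-D3(BJ)/def2-SVP is estimated as the one at B3LYP/def2-SVP less 5.8 kcal/mol; 1.1 kcal/mol is the margin (how far that span reaches from its median); such a margin covers the move from one level to the other and says nothing of the error left at the second. On this step: -29.7 kcal/mol less 5.8 kcal/mol gives -35.5 kcal/mol, against -35.4 kcal/mol at B3LYP-D3(BJ)/def2-SVP; the difference, 0.1 kcal/mol, is inside the margin.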